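On seeing the two structures, the forecaster would think first of the silyl group and of where it has to go. The step as drawn is `O=[N+]([O-])c1cccc([C:1](=[O:7])[SiH3:8])c1>>O=[N+]([O-])c1cccc([C:1][O:7][SiH3:8])c1`. The step drawn here, read from left to right, is a 1,2-shift of silicon from carbon to oxygen in an acylsilane. On the left, Si8 sits on C1, and C1 carries O7 as a carbonyl oxygen and has the ring as its other neighbour. On the right, Si8 sits on O7, and C1 keeps only two neighbours, the ring and O7. Si8-O7 forms, Si8-C1 breaks, and C1-O7 drops to a single bond. The nitro group stands meta to the ring carbon that bears C1, and it is drawn alike on both sides.

The forecaster reasoned that the strong affinity of silicon for oxygen would help the shift. It reasoned that the divalent carbon left behind would cost more than that, and that the right-hand side should lie well above the left. The forecaster concluded that so uphill a step should have a transition state that looks like the product. The forecaster expected a late transition state, with Si8-O7 close to its final length and Si8-C1 well stretched. The forecaster argued that the meta nitro group could act only inductively through the ring. It reasoned that the effects of that group would roughly cancel, so the barrier should sit near that of the same acylsilane with no nitro group.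

Now to the calculation. Unless something else is named, an energy here is an electronic energy at B3LYP-D3(BJ)/def2-TZVP on geometries from B3LYP-D3(BJ)/def2-SVP in the gas phase, and a barrier is counted from the reactant at its lowest located minimum. Between the two sides it finds a reaction energy in electronic energy between the separate, relaxed molecules of the two sides at B3LYP-D3(BJ)/def2-TZVP//B3LYP-D3(BJ)/def2-SVP in the gas phase that comes to 29.2 kcal/mol. How much does the surrounding medium move the climb to the saddle point? Going from the gas phase to the SMD (solvation model based on density) continuum model of acetonitrile at B3LYP-D3(BJ)/def2-SVP, in electronic energy, moves the barrier, counted from the reactant at its lowest located minimum, by 0.3 kcal/mol, which counts as about the same. Going from the gas phase to the SMD (solvation model based on density) continuum model of toluene at B3LYP-D3(BJ)/def2-SVP, in electronic energy, moves the barrier, counted from the reactant at its lowest located minimum, by 0.4 kcal/mol, which counts as about the same. Next comes the height of the climb itself. Keeping the structures of the saddle point and of the minima on both sides as B3LYP-D3(BJ)/def2-SVP gave them, the barrier in electronic energy above the reactant at its lowest located minimum in the gas phase is 36.3 kcal/mol at B3LYP-D3(BJ)/def2-SVP, 34.1 kcal/mol at B3LYP-D3(BJ)/6-31G(d), 31.8 kcal/mol at M06-2X/6-31G(d), 29.6 kcal/mol at M06-2X/def2-TZVP and 32.6 kcal/mol at B3LYP-D3(BJ)/def2-TZVP. The blind forecast of 29.0 kcal/mol for the barrier in electronic energy above the reactant at its lowest located minimum at B3LYP-D3(BJ)/def2-TZVP//B3LYP-D3(BJ)/def2-SVP in the gas phase lies 3.6 kcal/mol under the calculated value.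

The saddle point is the next thing to look at, starting with the bond that breaks. The path opens with an Si8-C1 distance of 1.95 Å at the reactant end of the path, and the saddle point has an Si8-C1 distance of 2.05 Å at the transition state. The forecast of 2.30 Å for Si8-C1 is 0.25 Å longer than the calculated value. Then comes the bond that forms. The optimised product has an Si8-O7 distance of 1.73 Å at the product end of the path, and the saddle point has an Si8-O7 distance of 1.84 Å at the transition state. The forecast of 1.92 Å for Si8-O7 is 0.08 Å longer than the calculated value and counts as a hit.

What do the atoms and bonds look like at that point? By bond order is meant the Wiberg bond order in the IAO basis, by charge the IAO charge, at B3LYP-D3(BJ)/def2-SVP. On silicon, the path opens with a charge of 0.54 e on Si8 at the reactant end of the path and reaches a charge of 0.81 e on Si8 at the transition state. On oxygen, it opens with a charge of -0.37 e on O7 at the reactant end of the path and reaches a charge of -0.47 e on O7 at the transition state. On the carbonyl carbon, it opens with a charge of 0.13 e on C1 at the reactant end of the path and reaches a charge of 0.03 e on C1 at the transition state. The three bonds at the saddle point are Si8-O7 with a bond order of 0.44, Si8-C1 with a bond order of 0.49 and C1-O7 with a bond order of 1.54. How far along the path does that place them? Si8-O7 has made 62% of its change in bond order. Si8-C1 has made 49% of its change in bond order. On average the two forming and breaking bonds stand at 55% of their change in bond order. The blind forecast that the transition state would be late does not hold: the transition state is central.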